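Let us put the step on the board: `C[C:8](/[CH:6]=[N:9]/c1cccc(C#N)c1)=[N+:7]=[N-:1]>>C[c:8]1[cH:6][n:9](-c2cccc(C#N)c2)[n:1][n:7]1`. One bond has to form, N9-N1, joining the imine nitrogen to the terminal nitrogen of the diazo unit. No bond on our list breaks. C6-C8 rises to a double bond, and N9-C6 and C8-N7 each drop to a single bond. We keep N7-N1 on the board as well, drawn as a double bond on the left, with a negative formal charge on N1 and a positive one on N7. The methyl group stays on C8, and the benzene ring with its cyano group stays on N9. The product as drawn has a five-membered ring of three nitrogens and two carbons.

As drawn, from left to right, this step is a ring closure of an alpha-diazoimine to a 1,2,3-triazole.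

What does this closure cost us, and how much does the answer depend on the level we ask? We have one set of geometries to work with: the saddle point and the minima on both sides were optimised at B3LYP-D3(BJ)/def2-SVP, and every other level here is a single point on those geometries. A word on bookkeeping: energies are given in electronic energy at B3LYP-D3(BJ)/def2-SVP in the gas phase, unless something else is named, and a barrier is counted from the minimum at the reactant end of the path.

How high is the saddle point above the open-chain reactant? The calculation gives a barrier of 7.0 kcal/mol in electronic energy above the minimum at the reactant end of the path at B3LYP-D3(BJ)/def2-SVP in the gas phase. And where does the ring end of the path lie? For the closure as a whole we write down a reaction energy of -19.3 kcal/mol in electronic energy between the minima at the two ends of the path at B3LYP-D3(BJ)/def2-SVP in the gas phase.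

Now we keep the structures and turn to another level. What does PBE0-D3(BJ)/def2-TZVP make of this saddle point? On those geometries we find a barrier of 8.3 kcal/mol in electronic energy above the minimum at the reactant end of the path at PBE0-D3(BJ)/def2-TZVP//B3LYP-D3(BJ)/def2-SVP in the gas phase. Set against B3LYP-D3(BJ)/def2-SVP, PBE0-D3(BJ)/def2-TZVP//B3LYP-D3(BJ)/def2-SVP raises the barrier, counted from the minimum at the reactant end of the path, by 1.3 kcal/mol, both in electronic energy in the gas phase. For the closure as a whole, we now have a reaction energy of -23.7 kcal/mol in electronic energy between the minima at the two ends of the path at PBE0-D3(BJ)/def2-TZVP//B3LYP-D3(BJ)/def2-SVP in the gas phase.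

That leaves one more level on our board. What does it say about the same saddle point? Here the calculation arrives at a barrier of 9.4 kcal/mol in electronic energy above the minimum at the reactant end of the path at ωB97X-D/6-311+G(d,p)//B3LYP-D3(BJ)/def2-SVP in the gas phase. Set against B3LYP-D3(BJ)/def2-SVP, ωB97X-D/6-311+G(d,p)//B3LYP-D3(BJ)/def2-SVP raises the barrier, counted from the minimum at the reactant end of the path, by 2.4 kcal/mol, both in electronic energy in the gas phase. For the closure as a whole, we finish with a reaction energy of -22.9 kcal/mol in electronic energy between the minima at the two ends of the path at ωB97X-D/6-311+G(d,p)//B3LYP-D3(BJ)/def2-SVP in the gas phase.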